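`CC[N+:1](=[CH2:5])[O-:9].N#CC[N:7]=[CH2:8]`

The bonds to be made, C5-N7 and O9-C8, and the double bonds to be given up, C5-N1 and N7-C8, all stand in the drawing: `CC[N+:1](=[CH2:5])[O-:9].N#CC[N:7]=[CH2:8]>>CC[N:1]1[CH2:5][N:7](CC#N)[CH2:8][O:9]1`. The step drawn here, read from left to right, is a 1,3-dipolar cycloaddition of a nitrone to an imine.

The nitrone is `[CH2:5]=[N+:1]([O-:9])CC`. Its reacting atoms are linked in the order C5, N1, O9, with N1 in the middle. N1 bears an ethyl group and carries a formal positive charge, O9 carries a formal negative charge, and C5 is a methylene end with two hydrogens. The imine is `[CH2:8]=[N:7]CC#N`. Its two reacting atoms are N7 and C8, joined by a double bond. N7 bears a cyanomethyl group, and C8 is a methylene end with two hydrogens. The cyano group stands at the end of that side chain, and its triple bond is drawn the same on both sides of the reaction. Neither reactant contains a ring.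

The carbon end of the nitrone joins the nitrogen of the imine, so C5-N7 forms. The oxygen end of the nitrone joins the carbon of the imine, so O9-C8 forms. C5-N1 drops to a single bond, and N7-C8 drops to a single bond. N1-O9 is drawn as a single bond on both sides.

The product, `CC[N:1]1[CH2:5][N:7](CC#N)[CH2:8][O:9]1`, has one new five-membered ring, running O9, N1, C5, N7, C8 and back to O9. It carries no formal charges. N1 keeps its ethyl group and N7 its cyanomethyl group, and each now has three single bonds. C5 now stands between two nitrogens, and C8 between a nitrogen and an oxygen.

Both barriers are electronic energies in the gas phase, counted from the separated molecules, on geometries from B3LYP-D3(BJ)/def2-SVP. From M06-2X/def2-TZVP to ωB97M-V/def2-TZVP this step's barrier goes from 6.0 kcal/mol to 5.9 kcal/mol: by -0.1 kcal/mol. Eight of ten of the 47 steps of its class computed alike show a move between -1.1 kcal/mol and -0.2 kcal/mol, with a median of -0.6 kcal/mol: this step lies over the upper end of that span. The barrier at M06-2X/def2-TZVP with the class's median added came within 0.5 kcal/mol of the barrier at ωB97M-V/def2-TZVP in eight of ten or more of these steps: allow for as much on a next step of the class. On this step itself 6.0 kcal/mol with the median added gives 5.4 kcal/mol, 0.5 kcal/mol from the 5.9 kcal/mol at ωB97M-V/def2-TZVP: within that allowance; that allowance is the span's longer side: a step can lie beyond the nearer end of the span and within the allowance; without the median added the miss is 0.1 kcal/mol; this step is one of the 47 steps counted.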